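Note to self on the amide fragmentation. On seeing `[NH2:4][C:3](=O)[CH:8]1C[CH2:5]1`, the forecaster thought of a single-step break-up through a six-membered array of reacting atoms. What the drawing requires is plain enough. N4-H4 breaks, C5-H5 breaks, and C3-C8 breaks. H4-H5 forms. The products are `C1=CC1`, `[H][H]` and `N=C=O`. The whole labelled step is `O=[C:3]([NH2:4])[CH:8]1C[CH2:5]1>>C1[CH:5]=[CH:8]1.[H][H].O=[C:3]=[NH:4]`.

On the barrier, the forecaster reasoned that the ring carbon-hydrogen bond would be unusually strong, since the ring carbon should direct high-s-character orbitals toward its substituents. It reasoned that the new double bond in the three-membered ring product would give back little energy. The forecaster judged that the bond from nitrogen to hydrogen would also be costly to give up. It thought the new bond between the two hydrogens could hardly pay for three broken bonds. The forecaster expected no help from the carbonyl group, since it pictured no charge or radical building up there. The two hydrogens would have to be pushed close before either had left its atom, the forecaster argued. The guessed barrier should therefore sit in the range the forecaster associated with thermal extrusions of hydrogen.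

On the look of the saddle point, the forecaster reasoned that a strongly uphill step should have a transition state resembling the products. Both bonds to hydrogen were expected to be considerably stretched. The forecaster thought the bond from carbon would be stretched more than the bond from nitrogen, since it held that carbon is the poorer donor of hydrogen.

Now the calculation, geometry to begin with. At the start the two bonds to hydrogen stand as C5-H5 measuring 1.09 Å at the reactant end of the path and N4-H4 measuring 1.01 Å. The bond from the ring to the carbonyl carbon appears as C3-C8 measuring 1.50 Å. The saddle point shows 0.87 Å for H4-H5 and 1.70 Å for C5-H5 and 2.20 Å for C3-C8 and 1.57 Å for N4-H4 at the transition state. For reference, the finished hydrogen molecule has H4-H5 measuring 0.76 Å at the product end of the path.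

How far has each bond gone? A convention for my later reading: the charges are IAO charges and the bond orders are of Wiberg's kind, in the IAO basis, at B3LYP-D3(BJ)/def2-SVP. By that count, C5-H5 has made 76% of its change in bond order at the transition state, and N4-H4 has made 74% of its change in bond order. For the bond to the carbonyl carbon, C3-C8 has made 72% of its change in bond order. For the hydrogen pair, H4-H5 has made 64% of its change in bond order. As an average, the four forming and breaking bonds have made 72% of their change in bond order on average. The calculation also gives a synchronicity of 0.97 at the transition state, and the path runs in one stage. On the two bonds to hydrogen, along the path C5-H5 and N4-H4 change together.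

The charges on the two hydrogens are worth keeping. The calculation puts 0.13 e on H5 at the reactant end of the path and 0.26 e on H4. At the saddle point it gives -0.05 e on H5 at the transition state and 0.11 e on H4.

Now the energies, and the convention again comes before anything else: the level is ωB97M-V/def2-TZVP//B3LYP-D3(BJ)/def2-SVP in the gas phase and the energies are given in electronic energy, unless something else is named; a barrier is counted from the minimum at the reactant end of the path. The calculation gives a reaction energy of 78.2 kcal/mol in electronic energy between the minima at the two ends of the path at ωB97M-V/def2-TZVP//B3LYP-D3(BJ)/def2-SVP in the gas phase. For the height of the climb across the methods, the same saddle point gives a barrier in electronic energy above the minimum at the reactant end of the path in the gas phase of 113.1 kcal/mol at B3LYP-D3(BJ)/def2-SVP, 119.8 kcal/mol at M06-2X/def2-TZVP and 121.3 kcal/mol at ωB97M-V/def2-TZVP.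

Verdicts, item by item. On the height: the blind forecast of 88.0 kcal/mol for the barrier in electronic energy above the minimum at the reactant end of the path at ωB97M-V/def2-TZVP//B3LYP-D3(BJ)/def2-SVP in the gas phase came out 33.3 kcal/mol too low. On where the saddle point sits: the blind forecast that the transition state would be late holds: the saddle point is late. On the bond from carbon to hydrogen: the blind forecast of 1.55 Å for C5-H5 at the transition state came out 0.15 Å too short, which counts as a hit. On the bond from nitrogen to hydrogen: the forecast of 1.35 Å for N4-H4 came out 0.22 Å too short.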